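Question: for the cycloaddition `o1[cH:4][cH:5][cH:8][cH:7]1.COC(=O)[C:3](Cl)=[CH2:1]>>COC(=O)[C@:3]1(Cl)[C@@H:7]2O[C@@H:4]([CH:5]=[CH:8]2)[CH2:1]1`, how high is the barrier at each of several levels of theory when the structures are kept as one level found them?

At the saddle point the reacting atoms C1, C3, C7, C8, C5 and C4 form a ring of six atoms, and the arrangement is exo, with the ester carbonyl group s-cis to the reacting C1-C3 double bond. The diene is `[cH:8]1[cH:5][cH:4]o[cH:7]1`, whose carbons C4, C5, C8 and C7 lie in a ring closed by the oxygen atom. Its partner is `[CH2:1]=[C:3](Cl)C(=O)OC`, in which C3 carries the chlorine atom and the ester group and C1 is a methylene end. Two bonds form. C4-C1 is a new bond and C7-C3 is a new bond. C4-C5 drops to a single bond, C8-C7 drops to a single bond and C1-C3 drops to a single bond, while C5-C8 rises to a double bond. The product is `COC(=O)[C@@:3]1(Cl)[CH2:1][C@@H:4]2[CH:5]=[CH:8][C@H:7]1O2`, a bicycle in which the oxygen atom bridges C4 and C7. The saddle point and the minima on both sides were optimised at B3LYP-D3(BJ)/def2-SVP in the gas phase; every other level is a single point on those structures.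

What does each level give for the barrier of this step? What does each give for the reaction energy? By how much does each barrier differ from that of the level of the geometries?

A convention comes before the energies: unless something else is named, an energy here is an electronic energy at B3LYP-D3(BJ)/def2-SVP in the gas phase, and a barrier is counted from the separated molecules.

For the barriers, keeping the structures of the saddle point and of the minima on both sides as B3LYP-D3(BJ)/def2-SVP gave them, the barrier in electronic energy above the separated molecules in the gas phase is 14.5 kcal/mol at B3LYP-D3(BJ)/def2-SVP, 22.5 kcal/mol at B3LYP/6-31G(d), 15.5 kcal/mol at M06-2X/6-31G(d), 19.1 kcal/mol at M06-2X/def2-TZVP and 13.8 kcal/mol at PBE0-D3(BJ)/def2-TZVP.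

Now the reaction energies, in the same order of levels. The level of the geometries yields a -10.1 kcal/mol reaction energy in electronic energy between the separate, relaxed molecules of the two sides at B3LYP-D3(BJ)/def2-SVP in the gas phase. Next stands a -3.4 kcal/mol reaction energy in electronic energy between the separate, relaxed molecules of the two sides at B3LYP/6-31G(d)//B3LYP-D3(BJ)/def2-SVP in the gas phase. The third level has a -15.8 kcal/mol reaction energy in electronic energy between the separate, relaxed molecules of the two sides at M06-2X/6-31G(d)//B3LYP-D3(BJ)/def2-SVP in the gas phase. The fourth has a -10.0 kcal/mol reaction energy in electronic energy between the separate, relaxed molecules of the two sides at M06-2X/def2-TZVP//B3LYP-D3(BJ)/def2-SVP in the gas phase. The fifth result is a -14.6 kcal/mol reaction energy in electronic energy between the separate, relaxed molecules of the two sides at PBE0-D3(BJ)/def2-TZVP//B3LYP-D3(BJ)/def2-SVP in the gas phase.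

There remain the shifts of the barrier against the level of the geometries. Going from B3LYP-D3(BJ)/def2-SVP to B3LYP/6-31G(d)//B3LYP-D3(BJ)/def2-SVP, in electronic energy in the gas phase, raises the barrier, counted from the separated molecules, by 8.0 kcal/mol. Going from B3LYP-D3(BJ)/def2-SVP to M06-2X/6-31G(d)//B3LYP-D3(BJ)/def2-SVP, in electronic energy in the gas phase, moves the barrier, counted from the separated molecules, by 0.9 kcal/mol, which counts as about the same. Going from B3LYP-D3(BJ)/def2-SVP to M06-2X/def2-TZVP//B3LYP-D3(BJ)/def2-SVP, in electronic energy in the gas phase, raises the barrier, counted from the separated molecules, by 4.6 kcal/mol. Going from B3LYP-D3(BJ)/def2-SVP to PBE0-D3(BJ)/def2-TZVP//B3LYP-D3(BJ)/def2-SVP, in electronic energy in the gas phase, moves the barrier, counted from the separated molecules, by 0.7 kcal/mol, which counts as about the same.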